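Question: for the step `C[C:8](O)=[O:7].C/[CH:3]=[CH:4]/O>>C[C:8]1(O)[O:7][CH:3](C)[CH:4]1O`, which bonds change, how long are the new bonds at the transition state, how high is the climb to it, and where on the path does it stand?

The forecaster's first thought on seeing the structures was that a carbonyl group adding across a carbon-carbon double bond would be a thermal cycloaddition. The forecaster reasoned that a concerted thermal closure of two pi systems to a four-membered ring would be disfavoured. It reasoned that the two pi bonds could not overlap face to face. The forecaster argued that a polar shortcut would be closed as well. It reasoned that C3 would be the nucleophilic end of the double bond and that C8 would be the electrophilic partner. The bonds to be made would pair C3 with O7 and C8 with C4, so the forecaster concluded that the push of electron density from the hydroxyl oxygen would give these contacts no help. The forecaster guessed a figure for the barrier from these two obstacles. It guessed a length for each of the two contacts at the saddle point. It reasoned that the closed ring would offer little energetic drive, and that the saddle point should therefore stand in the middle of the path, toward neither end.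

The drawn structures settle what must change. In one reactant C3 is double-bonded to C4, with a methyl group on C3 and a hydroxyl group on C4. In the other C8 is double-bonded to O7 and carries a methyl group and a hydroxyl group. Two bonds form, C8-C4 and O7-C3, and the product holds a four-membered ring of C8, O7, C3 and C4. C4-C3 drops to a single bond, and C8-O7 drops to a single bond.

The calculation starts from the two molecules as drawn: partner A is `C/[CH:3]=[CH:4]/O`, which bears C3 and C4, and partner B is `C[C:8](=[O:7])O`, which bears O7 and C8. Between them and the product, the path has a single stage.

Attention goes first to the contacts at the saddle point. On the carbon-carbon contact, the optimised structure has a C8-C4 distance of 2.00 Å at the transition state. The forecast of 2.10 Å for C8-C4 was 0.10 Å too long, which counts as a hit. The carbon-oxygen contact in the same structure shows an O7-C3 distance of 1.98 Å, and the forecast of 1.98 Å for O7-C3 was exactly right, which counts as a hit. The closed ring then has a C8-C4 distance of 1.56 Å at the product end of the path and an O7-C3 distance of 1.44 Å.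

How high is the climb to this saddle point? Unless something else is named, an energy here is an electronic energy at ωB97M-V/def2-TZVP on geometries from B3LYP-D3(BJ)/def2-SVP in the gas phase, and a barrier is counted from the separated molecules. Keeping the structures of the saddle point and of the minima on both sides as B3LYP-D3(BJ)/def2-SVP gave them, the barrier in electronic energy above the separated molecules in the gas phase is 63.8 kcal/mol at B3LYP-D3(BJ)/def2-SVP, 66.0 kcal/mol at M06-2X/def2-TZVP and 64.5 kcal/mol at ωB97M-V/def2-TZVP. The blind forecast of 40.0 kcal/mol for the barrier in electronic energy above the separated molecules at ωB97M-V/def2-TZVP//B3LYP-D3(BJ)/def2-SVP in the gas phase was 24.5 kcal/mol too low.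

Which partner gives charge to which? The frontier orbitals come first. Partner A has the HOMO of partner A at -5.9 eV at B3LYP-D3(BJ)/def2-SVP and the LUMO of partner A at 1.1 eV at B3LYP-D3(BJ)/def2-SVP. Partner B has the HOMO of partner B at -7.6 eV at B3LYP-D3(BJ)/def2-SVP and the LUMO of partner B at 0.2 eV at B3LYP-D3(BJ)/def2-SVP. The gap from the HOMO of partner A to the LUMO of partner B at B3LYP-D3(BJ)/def2-SVP, 6.1 eV, is smaller than the gap from the HOMO of partner B to the LUMO of partner A at B3LYP-D3(BJ)/def2-SVP, 8.7 eV.

Bond orders are Wiberg bond orders in the IAO basis and charges are IAO charges, at B3LYP-D3(BJ)/def2-SVP. Counted by partner, partner A has given up 0.15 e of charge at the transition state, and partner B has taken up 0.15 e of charge at the transition state. Atom by atom, the carbon bearing the hydroxyl group appears as C4 with a charge of 0.03 e at the reactant end of the path and C4 with a charge of -0.11 e at the transition state. The carbon bearing the methyl group on the same double bond appears as C3 with a charge of -0.18 e at the reactant end of the path and C3 with a charge of 0.09 e at the transition state. On the other partner, the carbonyl oxygen appears as O7 with a charge of -0.47 e at the reactant end of the path and O7 with a charge of -0.63 e at the transition state. The carbonyl carbon appears as C8 with a charge of 0.53 e at the reactant end of the path and C8 with a charge of 0.54 e at the transition state.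

Now the bonds themselves. The bond order of C8-C4 at the transition state, 0.39, is larger than that of O7-C3, 0.31. The other sides of the ring show a bond order of 1.23 for C4-C3 at the transition state and a bond order of 1.19 for C8-O7. Across the forming pair the calculation has a synchronicity of 0.86 at the transition state.

How far has each new bond come? C8-C4 has made 43% of its change in bond order at the transition state, and O7-C3 has made 32% of its change in bond order. On average the two forming bonds stand at 38% of their change in bond order. The blind forecast that the transition state would be central does not hold: the saddle point is early.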